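The question asks which bonds change in `Fc1ccccc1[C:5]#[N+:4][S-:3].CO[CH:9]=[CH2:6]>>CO[C@@H:9]1[S:3][N:4]=[C:5](c2ccccc2F)[CH2:6]1` and how high the barrier of this one step stands.

Two bonds have to be made, C5-C6 and S3-C9, and no bond breaks outright. Two further bonds change their order: C5-N4 drops to a double bond and C6-C9 drops to a single bond.

One partner, `Fc1ccccc1[C:5]#[N+:4][S-:3]`, holds a chain of three heavy atoms, S3, N4 and C5. As drawn, C5 is triply bonded to N4, N4 bears a formal positive charge, S3 bears a formal negative charge, and S3 has no other bond. C5 carries an ortho-fluorophenyl group, whose ring stays untouched in this step. The other partner, `[CH2:6]=[CH:9]OC`, is an enol ether: C9 bears the methoxy group and one hydrogen, and C6 is the methylene end of the double bond.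

The two ends of the chain are S3 and C5, and each of them takes one carbon of the double bond. The drawn product pairs S3 with the methoxy-bearing C9, and C5 with the methylene carbon C6. Thus the chain and the double bond close a ring: `CO[C@H:9]1[CH2:6][C:5](c2ccccc2F)=[N:4][S:3]1` has a five-membered ring of S3, N4, C5, C6 and C9, made of one sulfur, one nitrogen and three carbons. In that ring S3 has two single bonds, to N4 and to C9, N4 carries the double bond to C5, and C6 stays a methylene group between C5 and C9. The formal charges of the chain are gone in the product. No hydrogen moves, and the fluorine and the methoxy group keep their places. C9 now bears four different groups: S3, C6, the methoxy oxygen and a hydrogen. All four bond changes belong to the same step, with one saddle point between the complex of the partners and the product.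

Each number in a solvent rests on single points at the gas-phase geometries, in electronic energy at B3LYP-D3(BJ)/def2-SVP, and is set against the gas phase; the barrier is counted from the complex of the two partners; up to 0.5 kcal/mol counts as about the same. In the calculation the step has a barrier of 12.4 kcal/mol in the gas phase. For acetonitrile, the conductor-like model lowers the barrier by 1.2 kcal/mol; SMD lowers it by 1.4 kcal/mol. For toluene, the conductor-like model lowers the barrier by 0.6 kcal/mol; SMD lowers it by 0.6 kcal/mol. Acetonitrile leaves the barrier 0.6 kcal/mol below where toluene leaves it, both in the conductor-like model. By charge is meant the IAO charge. The labelled atoms as drawn are S3, N4 and C5 of the chain and C6 and C9 of the enol ether; at them C5-C6 and S3-C9 form, C5-N4 drops to a double bond and C6-C9 drops to a single bond. Signs aside, the labelled atoms bear about as much charge at the transition state as at the reactant end of the path. Take 100 steps computed alike whose labelled atoms bear about as much charge, signs aside, at the transition state: acetonitrile in the conductor-like model lowers the barrier in 48 of them, leaves it about the same in 35 and raises it in 17; this step is among the 48 with the lower barrier; in SMD acetonitrile lowers this step's barrier.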